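I start with what is drawn: `[N-:8]=[N+:5]=[O:1].Clc1ccccc1C[C:9]#[CH:4]>>Clc1ccccc1C[c:9]1[o:1][n:5][n:8][cH:4]1`. One partner is nitrous oxide, `[N-:8]=[N+:5]=[O:1]`, a chain of N8, N5 and O1. The formal plus sits on N5 and the formal minus on N8. The other partner is the alkyne `[CH:4]#[C:9]Cc1ccccc1Cl`. C4 is the terminal alkyne carbon and carries a hydrogen. C9 is the internal alkyne carbon and carries a methylene group. That methylene leads to a benzene ring, and a chlorine sits on the ring carbon next to the point of attachment. Two bonds must form, O1-C9 and N8-C4. The product `Clc1ccccc1C[c:9]1[cH:4][n:8][n:5][o:1]1` has a five-membered ring of C9, O1, N5, N8 and C4.

As drawn, from left to right, this step is a 1,3-dipolar cycloaddition of nitrous oxide to an alkyne.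

Before any number, I take the forecaster's line. The forecaster reasoned that nitrous oxide would be a reluctant dipole. It thought that bending the strongly bound chain toward the forming ring would cost a great deal. It also thought that overlap with an unactivated alkyne would be poor. The forecaster judged that the substituent would give neither strong donation nor strong withdrawal. The forecaster expected a barrier above that of common azide or nitrone cycloadditions. For the energy of the step, the forecaster reasoned that two new sigma bonds replacing two pi bonds should run strongly downhill. The forecaster reasoned that the dipole would give up an unusually stable electronic structure. It thought that weak oxygen-nitrogen and nitrogen-nitrogen ring bonds would leave the ring little stabilisation. The forecaster expected a clearly downhill step, weaker than a triazole-forming cycloaddition.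

Now I need an energy. Here is my convention: unless something else is named, an energy here is an electronic energy at ωB97M-V/def2-TZVP on geometries from B3LYP-D3(BJ)/def2-SVP in the gas phase and a barrier is counted from the separated molecules. For the height of the saddle point, the calculation gives a 28.6 kcal/mol barrier at ωB97M-V/def2-TZVP//B3LYP-D3(BJ)/def2-SVP in the gas phase, in electronic energy, above the separated molecules. The blind forecast of 28.0 kcal/mol for the barrier in electronic energy above the separated molecules at ωB97M-V/def2-TZVP//B3LYP-D3(BJ)/def2-SVP in the gas phase came out 0.6 kcal/mol too low, which counts as a hit.

That count starts from two separate molecules. The partners can also settle into a complex. From that minimum I get a 30.7 kcal/mol barrier at ωB97M-V/def2-TZVP//B3LYP-D3(BJ)/def2-SVP in the gas phase, in electronic energy, above the complex of the two partners.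

I turn to the method that built the structures. How far apart do the two starting points lie there? Counted from the complex of the two partners the barrier in electronic energy at B3LYP-D3(BJ)/def2-SVP in the gas phase is 3.5 kcal/mol higher than counted from the separated molecules. One caution: in a basis of this size each partner borrows the other's basis functions once the two are close, which lowers the complex and the transition state by a few kcal/mol against the separated molecules (basis-set superposition).

Next I hold the structures fixed and change the method. Keeping the structures of the saddle point and of the minima on both sides as B3LYP-D3(BJ)/def2-SVP gave them, the barrier in electronic energy above the separated molecules in the gas phase is 23.1 kcal/mol at B3LYP-D3(BJ)/def2-SVP, 21.0 kcal/mol at B3LYP-D3(BJ)/6-31G(d), 31.1 kcal/mol at ωB97X-D/def2-TZVP and 28.6 kcal/mol at ωB97M-V/def2-TZVP. I take the shifts one at a time. For the first, set against B3LYP-D3(BJ)/def2-SVP, B3LYP-D3(BJ)/6-31G(d)//B3LYP-D3(BJ)/def2-SVP lowers the barrier, counted from the separated molecules, by 2.1 kcal/mol; both barriers are in electronic energy in the gas phase. For the second, set against B3LYP-D3(BJ)/def2-SVP, ωB97X-D/def2-TZVP//B3LYP-D3(BJ)/def2-SVP raises the barrier, counted from the separated molecules, by 8.0 kcal/mol; both barriers are in electronic energy in the gas phase.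

Last, I surround the molecules with a continuum. I try two solvents, each with two models. To begin, the barrier, counted from the separated molecules, moves by 1.0 kcal/mol on the way from the gas phase into a conductor-like polarizable continuum model of acetonitrile, at B3LYP-D3(BJ)/def2-SVP, in electronic energy: the two values count as about the same. Next, the barrier, counted from the separated molecules, moves by 0.1 kcal/mol on the way from the gas phase into the SMD (solvation model based on density) continuum model of acetonitrile, at B3LYP-D3(BJ)/def2-SVP, in electronic energy: the two values count as about the same. Then the barrier, counted from the separated molecules, moves by 0.6 kcal/mol on the way from the gas phase into a conductor-like polarizable continuum model of toluene, at B3LYP-D3(BJ)/def2-SVP, in electronic energy: the two values count as about the same. Finally, the barrier, counted from the separated molecules, moves by 0.2 kcal/mol on the way from the gas phase into the SMD (solvation model based on density) continuum model of toluene, at B3LYP-D3(BJ)/def2-SVP, in electronic energy: the two values count as about the same.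

Now I follow the step to its end. The path ends with a -44.7 kcal/mol reaction energy at ωB97M-V/def2-TZVP//B3LYP-D3(BJ)/def2-SVP in the gas phase, in electronic energy, between the minima at the two ends of the path. The structures' own method gives a -42.8 kcal/mol reaction energy at B3LYP-D3(BJ)/def2-SVP in the gas phase, in electronic energy, between the minima at the two ends of the path. Full separation gives a -46.8 kcal/mol reaction energy at ωB97M-V/def2-TZVP//B3LYP-D3(BJ)/def2-SVP in the gas phase, in electronic energy, between the separate, relaxed molecules of the two sides. The blind forecast of -26.0 kcal/mol for the reaction energy in electronic energy between the separate, relaxed molecules of the two sides at ωB97M-V/def2-TZVP//B3LYP-D3(BJ)/def2-SVP in the gas phase came out 20.8 kcal/mol too high.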